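`COC(=O)c1ccc([C:8]#[N+:4][N-:1][C:9](C)=[O:3])cc1`

The bonds to keep an eye on are C8-O3, N1-C9, C8-N4 and C9-O3, all four in this reaction: `COC(=O)c1ccc([C:8]#[N+:4][N-:1][C:9](C)=[O:3])cc1>>COC(=O)c1ccc(-[c:8]2[n:4][n:1][c:9](C)[o:3]2)cc1`. As drawn, from left to right, this step is a ring closure of an N-acyl nitrile imine to a 1,3,4-oxadiazole.

The starting material, `COC(=O)c1ccc([C:8]#[N+:4][N-:1][C:9](C)=[O:3])cc1`, is a benzene ring with two groups para to each other. One is a methyl ester, which is drawn the same on both sides of the arrow. The other is the open chain that reacts. A ring carbon is bonded to C8, and C8 is triple-bonded to N4. N4 is bonded to N1, and N1 is bonded to C9, the carbon of an acetyl group, which carries a methyl group and a double bond to O3. Two formal charges are drawn in this chain: plus on N4 and minus on N1. So the working part is a row of five atoms, C8, N4, N1, C9 and O3, and its two ends, C8 and O3, are unbonded in the reactant.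

C8-O3 forms between those two ends, and it is the one new bond. No bond is drawn as breaking, and no atom leaves or joins. The other three bonds change order, reading the product ring written out in single and double bonds. C9-O3 drops to a single bond. N1-C9 rises to a double bond. C8-N4 goes from triple to double.

The product, `COC(=O)c1ccc(-[c:8]2[n:4][n:1][c:9](C)[o:3]2)cc1`, has a new five-membered ring and no formal charges. In it, O3 is bonded to both C8 and C9, C8 bears the benzene ring, and C9 bears the methyl group.

Both barriers are electronic energies in the gas phase, counted from the reactant at its lowest located minimum, on geometries from B3LYP-D3(BJ)/def2-SVP. 7.6 kcal/mol at M06-2X/def2-TZVP, 4.4 kcal/mol at ωB97M-V/def2-TZVP: this step's barrier moves by -3.2 kcal/mol between the two. Of its class 44 steps are computed alike: for them that move has a median of -3.3 kcal/mol, and eight of ten lie between -3.6 kcal/mol and -3.2 kcal/mol: this step lies at the upper edge of that span. For a next step of this class computed alike: add the class's median to the barrier at M06-2X/def2-TZVP and allow for 0.3 kcal/mol: so near the sum came to the barrier at ωB97M-V/def2-TZVP in eight of ten or more of these steps. On this step itself 7.6 kcal/mol with the median added gives 4.3 kcal/mol, 0.1 kcal/mol from the 4.4 kcal/mol at ωB97M-V/def2-TZVP: within that allowance.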